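The case discussed here is best approached through the groups at its reacting atoms, and these can be read directly from the drawing: `C[BH-:4](C)[O+:2]=[CH:7]CC(F)F>>C[B:4](C)[O:2][CH2:7]CC(F)F`. On the left, B4 carries two methyl groups and H4, is bonded to O2, and bears a formal negative charge. O2 bears a formal positive charge; its two neighbours are B4 and C7, and it is joined to C7 by a double bond. C7 carries one hydrogen besides, and with it a two-carbon chain: a methylene group stands next to C7, and the carbon beyond that methylene group carries two fluorine atoms and a hydrogen. The carbonyl part of the molecule is therefore that of an aldehyde. Both fluorine atoms lie on the chain, and neither stands on a reacting atom or on the carbon next to one. The methyl groups stand on boron alone.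

As drawn, from left to right, this step is a hydride shift from boron to carbon in the Lewis adduct of a borane and a carbonyl compound.

The account of the bonds can be kept to what the two drawings establish. A single species stands on each side of the arrow, and the hydrogen H4 moves within it, from boron to carbon. H4-C7 forms. B4-H4 breaks. C7-O2 drops to a single bond. B4-O2 appears as a single line on both sides, so the drawings alone assign that bond no change. The product, `C[B:4](C)[O:2][CH2:7]CC(F)F`, carries no formal charge on any atom. In it, B4 has three neighbours, namely the two methyl carbons and O2. O2 links B4 to C7. C7 now has four single bonds: to O2, to the former H4, to the hydrogen it already carried, and to the chain. It has therefore become a methylene group bonded to oxygen, and the product holds two methylene groups in a row, followed by the carbon with the two fluorine atoms. The drawings fix connectivity and formal charge, and they leave open the geometry along the way between the two ends. The methyl groups on B4 and the fluorinated chain on C7 stand in the same form on both sides of the arrow.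

At B3LYP-D3(BJ)/def2-SVP in the gas phase: electronic energies, counted from the minimum at the reactant end of the path; a bond's progress is the share made of its change in Wiberg bond order between the path's two ends. The barrier comes to 11.8 kcal/mol, the reaction energy to -49.3 kcal/mol. The saddle point has H4-C7 at 1.92 Å (bond order 0.10) and B4-H4 at 1.26 Å (bond order 0.79). 13%: so far, on the mean, the two forming and breaking bonds have come at the saddle point; over 85 steps of the class, computed alike, the median is 10%, and the middle eight tenths run from 4% to 14%: this step lies at the upper edge of that span, within a point of its end. Cut in two at their median reaction energy, -37.5 kcal/mol, these steps part so: the more downhill half has its saddle points at a median of 12%, the other half at 10%: 2 points apart, the more downhill half the further along, but step by step the tie is weak (a correlation of -0.16 between reaction energy and progress; short of -0.50): in this class the two halves do not part clearly; this step is of the more downhill half. Its class beside two others computed alike, in the order of their median reaction energies; each gives that median and the median of how far the bonds have come at the saddle points: this step's class, 85 steps: -37.5 kcal/mol, 10%; a hetero-Diels-Alder reaction of a heterodiene with an alkene, 153 steps: -28.7 kcal/mol, 36%; a loss of dinitrogen from a 2,5-disubstituted tetrazole to a nitrile imine, 215 steps: +18.9 kcal/mol, 68%. On a next step of this step's class allow for 6 points to either side of the class's median: eight of ten or more of its steps lie within that.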